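Here is the step on the board, as drawn: `C[CH:6]=[N+:7]=[N-:4].CS(=O)(=O)[C:8](C)=[CH2:9]>>CS(=O)(=O)[C@:8]1(C)[N:4]=[N:7][C@@H:6](C)[CH2:9]1`. Start with the groups, because they can be read straight off the structures. What sits on the carbon of the diazo compound? C6 carries one methyl group and one hydrogen, and it is bonded to the central nitrogen N7, which in turn is bonded to the terminal nitrogen N4. And the alkene? C9 is a plain methylene end with two hydrogens, while its neighbour C8 carries a methyl group and the methylsulfonyl group. Which bonds must form? Two: C6-C9 and N4-C8. So the terminal nitrogen ends up on the carbon with the methylsulfonyl group, and the methylene end ends up on the carbon with the methyl group and the hydrogen. C9-C8 drops to a single bond, and so does C6-N7. You can count the ring of the product yourself: C8, N4, N7, C6 and C9, five atoms.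

As drawn, from left to right, this step is a 1,3-dipolar cycloaddition of a diazo compound to an alkene.

Now to the calculation. The saddle point and the minima on both sides were optimised at B3LYP-D3(BJ)/def2-SVP. Two further levels enter as single points on those structures: M06-2X/6-311+G(d,p) and PBE0-D3(BJ)/def2-TZVP. What is open? How high is the barrier of this one saddle point at each level, and what happens to that figure when you change level? One convention comes before any energy: what follows is electronic energy at B3LYP-D3(BJ)/def2-SVP in the gas phase, with each barrier counted from the separated molecules, wherever nothing else is named.

Take the shifts before the barriers. What does the step to the first of the two single-point levels do? From B3LYP-D3(BJ)/def2-SVP to M06-2X/6-311+G(d,p)//B3LYP-D3(BJ)/def2-SVP the barrier, counted from the separated molecules, rises by 2.3 kcal/mol; both barriers are in electronic energy in the gas phase. And the other one? From B3LYP-D3(BJ)/def2-SVP to PBE0-D3(BJ)/def2-TZVP//B3LYP-D3(BJ)/def2-SVP the barrier, counted from the separated molecules, rises by 1.8 kcal/mol; both barriers are in electronic energy in the gas phase.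

So how high is the saddle point itself? Keeping the structures of the saddle point and of the minima on both sides as B3LYP-D3(BJ)/def2-SVP gave them, the barrier in electronic energy above the separated molecules in the gas phase is 5.0 kcal/mol at B3LYP-D3(BJ)/def2-SVP, 7.3 kcal/mol at M06-2X/6-311+G(d,p) and 6.8 kcal/mol at PBE0-D3(BJ)/def2-TZVP.

Now look at the far end of the path, the five-membered ring. Where does it lie relative to the two starting molecules? The whole step shows a reaction energy that comes to -41.1 kcal/mol between the separate, relaxed molecules of the two sides, in electronic energy at B3LYP-D3(BJ)/def2-SVP in the gas phase. Next comes a reaction energy that comes to -45.2 kcal/mol between the separate, relaxed molecules of the two sides, in electronic energy at M06-2X/6-311+G(d,p)//B3LYP-D3(BJ)/def2-SVP in the gas phase. Finally, you have a reaction energy that comes to -44.2 kcal/mol between the separate, relaxed molecules of the two sides, in electronic energy at PBE0-D3(BJ)/def2-TZVP//B3LYP-D3(BJ)/def2-SVP in the gas phase.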